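`CO[C:1]#[CH:2].C1CO[BH:9]O1`

The oxygen of a methoxy group sits on C1 of `CO[C:1]#[CH:2]`, and C2, the other end of the triple bond, carries one hydrogen. The second partner, `C1CO[BH:9]O1`, is a five-membered ring of one boron, two oxygen and two carbon atoms. Within that ring, B9 is bonded to two oxygens and to H9. The whole change as drawn is `CO[C:1]#[CH:2].C1CO[BH:9]O1>>CO/[CH:1]=[CH:2]/[B:9]1OCCO1`. Two bonds form, C2-B9 and C1-H9, and one breaks, B9-H9. C1 and C2 are joined by a triple bond on the left and by a double bond on the right. The methoxy group stays on C1, and the boron ring ends up on C2. The step drawn here, read from left to right, is a hydroboration of an alkyne by a free monomeric borane, boron and hydrogen adding to one side over four centres.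

How high is the saddle point of this step, counted from where, at which level and in which medium? Is there one number for that height? For a first answer, barriers are counted from the separated molecules; unless something else is named they are given in electronic energy, in the gas phase, at ωB97M-V/def2-TZVP//B3LYP-D3(BJ)/def2-SVP. On that footing the calculation gives a barrier in electronic energy above the separated molecules at ωB97M-V/def2-TZVP//B3LYP-D3(BJ)/def2-SVP in the gas phase that comes to 25.5 kcal/mol. The two partners also form a complex, and the count can start from that minimum. The same saddle point then carries a barrier in electronic energy above the complex of the two partners at ωB97M-V/def2-TZVP//B3LYP-D3(BJ)/def2-SVP in the gas phase that comes to 30.6 kcal/mol. How far apart do the two zeros lie at the level of the geometries? Counted from the complex of the two partners the barrier in electronic energy at B3LYP-D3(BJ)/def2-SVP in the gas phase is 7.2 kcal/mol higher than counted from the separated molecules. The depth of the complex is no sharp number here: in a double-zeta basis close partners borrow each other's basis functions, and that lowers both the complex and the transition state by a few kcal/mol against the separated molecules.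

The geometries can stay as they are while the energy is taken again. What heights come out of that? With the saddle point and the minima on both sides kept as optimised at B3LYP-D3(BJ)/def2-SVP, the barrier in electronic energy above the separated molecules in the gas phase comes to 24.0 kcal/mol at B3LYP-D3(BJ)/def2-SVP, 25.0 kcal/mol at B3LYP-D3(BJ)/6-31G(d), 21.5 kcal/mol at PBE0-D3(BJ)/def2-TZVP, 22.9 kcal/mol at ωB97X-D/def2-SVP and 25.5 kcal/mol at ωB97M-V/def2-TZVP. Three of these levels can each be set against the level of the geometries by itself. In the first comparison, set against B3LYP-D3(BJ)/def2-SVP, PBE0-D3(BJ)/def2-TZVP//B3LYP-D3(BJ)/def2-SVP lowers the barrier, counted from the separated molecules, by 2.5 kcal/mol, both in electronic energy in the gas phase. In the second, set against B3LYP-D3(BJ)/def2-SVP, ωB97X-D/def2-SVP//B3LYP-D3(BJ)/def2-SVP lowers the barrier, counted from the separated molecules, by 1.1 kcal/mol, both in electronic energy in the gas phase. In the third, set against B3LYP-D3(BJ)/def2-SVP, B3LYP-D3(BJ)/6-31G(d)//B3LYP-D3(BJ)/def2-SVP moves the barrier, counted from the separated molecules, by 1.0 kcal/mol, which counts as about the same, both in electronic energy in the gas phase.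

The solvent comes in last, with two continuum models for each of two solvents. For the first solvent, going from the gas phase to a conductor-like polarizable continuum model of acetonitrile at B3LYP-D3(BJ)/def2-SVP, in electronic energy, lowers the barrier, counted from the separated molecules, by 1.3 kcal/mol, and going from the gas phase to the SMD (solvation model based on density) continuum model of acetonitrile at B3LYP-D3(BJ)/def2-SVP, in electronic energy, lowers the barrier, counted from the separated molecules, by 1.2 kcal/mol. For the second solvent, going from the gas phase to a conductor-like polarizable continuum model of toluene at B3LYP-D3(BJ)/def2-SVP, in electronic energy, moves the barrier, counted from the separated molecules, by 0.7 kcal/mol, which counts as about the same, and going from the gas phase to the SMD (solvation model based on density) continuum model of toluene at B3LYP-D3(BJ)/def2-SVP, in electronic energy, moves the barrier, counted from the separated molecules, by 1.0 kcal/mol, which counts as about the same.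

Where does the step lead? The product is `CO/[CH:1]=[CH:2]/[B:9]1OCCO1`, with the boron ring on C2 and the former H9 on C1. The step has a reaction energy in electronic energy between the minima at the two ends of the path at ωB97M-V/def2-TZVP//B3LYP-D3(BJ)/def2-SVP in the gas phase that comes to -56.5 kcal/mol. The same path has a reaction energy in electronic energy between the minima at the two ends of the path at B3LYP-D3(BJ)/def2-SVP in the gas phase that comes to -57.4 kcal/mol.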